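The forecaster could see the structures, the bonds that change, the level, the medium and what was asked. It could see no number of the calculation. We stand at the board with that same starting point, and we draw the same thing here: `O=[C:1](C1CC1)[O:3][N-:4][C:8]([CH3:5])=[O:6]>>[CH3:5][N:4]=[C:8]=[O:6].O=[C:1](C1CC1)[O-:3]`.

As drawn, from left to right, this step is a Lossen rearrangement of an O-acyl hydroxamate anion to an isocyanate and a carboxylate ion.

Let us read the left side slowly. N4 carries the formal negative charge, and it is bonded to C8 and to O3. C8 carries the methyl carbon C5 and the oxygen O6. O3 is bonded to C1, and C1 carries a second oxygen and the cyclopropyl ring. Now the right side. N4 is bonded to C5 and doubly bonded to C8, C8 is doubly bonded to O6, and the negative charge stands on O3 of the carboxylate. Three drawn bonds must change: C5-N4 forms, C5-C8 breaks and N4-O3 breaks. The methyl group moves from C8 to N4, and the carboxylate departs from N4.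

What would somebody make of this from the drawing alone? The forecaster reasoned that the negative nitrogen would push the leaving group off along N4-O3. The forecaster judged that a carboxylate stabilised by the continuum would leave fairly easily. The forecaster expected the methyl group to be the costlier part, since a plain methyl should hold its bonding electrons tightly and should offer no pi system or lone pair to bridge C5-N4. The forecaster thought that these two features would set the barrier. At the saddle point N4-O3 should be well stretched. The forecaster pictured C5-N4 as still long at that point. The forecaster reasoned that bond order lost and gained would balance, and that the transition state would be central.

We leave the drawing now and turn to the calculation. How high is the climb to the saddle point? Barriers are counted from the reactant at its lowest located minimum; unless something else is named they are given in enthalpy, in a conductor-like polarizable continuum model of water, at ωB97X-D/def2-TZVP//B3LYP-D3(BJ)/ma-def2-SVP (with p functions on hydrogen); the geometries were optimised in that medium too. We keep the structures as they are and compare several functionals on them. With the saddle point and the minima on both sides kept as optimised at B3LYP-D3(BJ)/ma-def2-SVP (with p functions on hydrogen), the barrier in enthalpy above the reactant at its lowest located minimum in a conductor-like polarizable continuum model of water comes to 27.0 kcal/mol at B3LYP-D3(BJ)/ma-def2-SVP (with p functions on hydrogen), 23.8 kcal/mol at B3LYP-D3(BJ)/def2-TZVP, 28.1 kcal/mol at PBE0-D3(BJ)/def2-TZVP, 28.7 kcal/mol at ωB97M-V/def2-TZVP and 28.4 kcal/mol at ωB97X-D/def2-TZVP. The blind forecast of 27.0 kcal/mol for the barrier in enthalpy above the reactant at its lowest located minimum at ωB97X-D/def2-TZVP//B3LYP-D3(BJ)/ma-def2-SVP (with p functions on hydrogen) in a conductor-like polarizable continuum model of water was 1.4 kcal/mol too low, which counts as a hit.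

Beside that climb we write the whole step, which comes out as a reaction energy in enthalpy between the separate, relaxed molecules of the two sides at ωB97X-D/def2-TZVP//B3LYP-D3(BJ)/ma-def2-SVP (with p functions on hydrogen) in a conductor-like polarizable continuum model of water that comes to -28.5 kcal/mol. How far does the medium move the barrier? Going from the gas phase to a conductor-like polarizable continuum model of water at B3LYP-D3(BJ)/ma-def2-SVP (with p functions on hydrogen), both on the geometries optimised in a conductor-like polarizable continuum model of water, in electronic energy, moves the barrier, counted from the reactant at its lowest located minimum, by 0.5 kcal/mol, which counts as about the same. With a different continuum on the board, going from the gas phase to a conductor-like polarizable continuum model of dichloromethane at B3LYP-D3(BJ)/ma-def2-SVP (with p functions on hydrogen), both on the geometries optimised in a conductor-like polarizable continuum model of water, in electronic energy, moves the barrier, counted from the reactant at its lowest located minimum, by 0.2 kcal/mol, which counts as about the same.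

Now the geometry, bond by bond, and we begin with the bond that the methyl group reaches for. The path gives a C5-N4 distance of 1.43 Å at the product end of the path, and the optimised saddle point has a C5-N4 distance of 2.01 Å at the transition state. The forecast of 2.10 Å for C5-N4 was 0.09 Å too long, which counts as a hit.

We move across the board to the bond that the carboxylate leaves. The calculation has an N4-O3 distance of 1.46 Å at the reactant end of the path, then an N4-O3 distance of 2.21 Å at the transition state. The forecast of 1.95 Å for N4-O3 was 0.26 Å too short.

One drawn bond remains on our list, the one that ties the methyl group to its old carbon. Here we write a C5-C8 distance of 1.52 Å at the reactant end of the path, then a C5-C8 distance of 1.72 Å at the transition state.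

Lengths alone leave the electrons out, so we add a second column to the board. By bond order is meant the Wiberg bond order in the IAO basis, by charge the IAO charge, at B3LYP-D3(BJ)/ma-def2-SVP (with p functions on hydrogen). At the two ends of the breaking bond we note -0.41 e on N4 at the reactant end of the path, then -0.30 e on N4 at the transition state. Across from it we note -0.28 e on O3 at the reactant end of the path, then -0.61 e on O3 at the transition state.

Next come the bond orders at the saddle point, with the three drawn bonds in one line: a C5-N4 bond order of 0.35, a C5-C8 bond order of 0.57 and an N4-O3 bond order of 0.22. Under them we write the neighbouring bonds: a C8-N4 bond order of 1.74, a C8-O6 bond order of 1.61 and an O3-C1 bond order of 1.39.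

How far has each of the three drawn bonds come on its way? C5-N4 stands at 34% of its change in bond order. C5-C8 stands at 42% of its change in bond order. N4-O3 stands at 76% of its change in bond order. Reading the column pair by pair, N4-O3 is further along than C5-N4 at the transition state. In the other pair, at the transition state, C5-C8 is less advanced than N4-O3. The three forming and breaking bonds have made 51% of their change in bond order on average at the transition state. As to the look of the saddle point, the blind forecast that the transition state would be central holds: the saddle point is central.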